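`C/[CH:8]=[CH:1]\N.C#[C:9][NH2:3]`

Start with the ring of four reacting atoms at the saddle point, C1, C8, C9 and N3, and find those atoms in the reaction as drawn: `C/[CH:8]=[CH:1]\N.C#[C:9][NH2:3]>>C#[C:9][CH:8](C)[CH:1](N)[NH2:3]`. This step is classed by the bonds that change in it: a carbon-carbon bond forms, a carbon-nitrogen bond forms, a carbon-nitrogen bond breaks and a carbon-carbon double bond becomes a single bond; the other members are steps that start from two molecules, taken from a public data set and computed anew, that share this pattern. The class takes in which changing bonds share an atom and leaves out all else in a structure; in size the members go up to 10 non-hydrogen atoms. What are you looking at? One partner, `C/[CH:8]=[CH:1]\N`, is an alkene with its double bond between C1 and C8. C1 carries an amino group and a hydrogen, and C8 carries a methyl group and a hydrogen. The other partner, `C#[C:9][NH2:3]`, is a terminal alkyne, and its inner carbon, C9, carries the amino group of N3. Which bonds change? C8-C9 forms, joining that alkyne carbon to the methyl-bearing carbon of the alkene. C1-N3 forms, placing a second nitrogen on the carbon that already has one. N3-C9 breaks, and C1-C8 drops to a single bond. Does any atom leave? No: five carbons and two nitrogens stand on each side of the arrow, and two molecules give one. What is new in the product, `C#[C:9][CH:8](C)[CH:1](N)[NH2:3]`? C8 now bears an ethynyl group, a methyl group, a hydrogen and C1, four different groups, which makes it a stereocentre. C1 now bears two amino groups and a hydrogen. In this class two molecules meet at the saddle point; level, geometries and harmonic frequencies: B3LYP-D3(BJ)/def2-SVP; ideal gases, 298.15 K, 1 atm each; barriers count from the separated molecules. To the electronic barrier are added the changes in zero-point energy and thermal enthalpy and the entropy term, which is minus the temperature times the change in entropy. This step's barrier goes from 34.1 kcal/mol in electronic energy to 49.3 kcal/mol in free energy: by +15.2 kcal/mol. By itself the entropy term is +14.2 kcal/mol: two molecules that moved freely are one unit at the saddle point, and that motion is now vibration. The class is counted over 210 steps: their median correction is +14.1 kcal/mol, and four in five of them fall between +12.6 kcal/mol and +15.5 kcal/mol; the step told here lies inside that range. With 14.1 kcal/mol added, the electronic barrier met the barrier in free energy within 1.5 kcal/mol in at least four of five counted steps; the same serves for a further step of the class. Here: 48.2 kcal/mol by the sum, 49.3 kcal/mol by the calculation: 1.1 kcal/mol apart, inside the margin.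

How often such an estimate holds was counted on some computed cases of the class; for further cases it may hold less often.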